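A: Start with the drawn reactant, `CN(C)C(=O)[C:4](/[CH:1]=[CH:9]\[CH:8]=[CH2:6])=[CH2:5]`. Six carbons run in a chain: C5, C4, C1, C9, C8, C6. Both ends, C5 and C6, are methylene carbons. The dimethylamide group hangs from C4, next to the C5 end.

B: And the product?

A: `CN(C)C(=O)[C:4]1=[CH:1][CH:9]=[CH:8][CH2:6][CH2:5]1`, a six-membered ring with two double bonds. C6-C5 forms. C4-C5 drops to a single bond, as do C6-C8 and C9-C1. C1-C4 rises to a double bond, and so does C8-C9. C4 keeps the amide carbonyl as its neighbour on both sides of the arrow.

B: C4 and C8 are drawn on the same side of the C9-C1 double bond. What would one make of that with no computer at hand?

A: The forecaster reasoned that the chain ends could meet with no isomerization beforehand. It expected a single motion with no intermediate, so the path should run in one stage through one transition state.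

B: And the position of that transition state?

A: The forecaster thought the new bond would still be long there and the double bonds only partly shifted. It judged the distance to be intermediate, so the guess was central.

B: The height?

A: The forecaster argued that the amide group, being on an inner carbon, should have only a small electronic effect. It expected the twisting of the end carbons and the loss of conjugation in the chain to keep the climb costly.

B: Then let us walk the path. Conventions, please.

A: For everything that comes now, energies are given in electronic energy at B3LYP-D3(BJ)/def2-SVP in the gas phase, unless something else is named, and a barrier is counted from the minimum at the reactant end of the path. Also, bond orders are Wiberg bond orders in the IAO basis.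

B: Where do the two methylene ends stand near the start of the stretch?

A: 4% into the stretch of the path in which the bonds change, the electronic energy at B3LYP-D3(BJ)/def2-SVP in the gas phase stands at 7.5 kcal/mol above the minimum at the reactant end of the path; C6-C5 is 2.74 Å long (bond order 0.08).

B: Now look at the same pair of atoms close to the top.

A: 49% into that stretch the energy stands at 17.1 kcal/mol; C6-C5 is 2.21 Å long (bond order 0.49).

B: Where exactly is the top?

A: The transition state lies at 45% of the stretch of the path in which the bonds change.

B: How high is it?

A: The optimised saddle point corresponds to a 17.4 kcal/mol barrier in electronic energy above the minimum at the reactant end of the path at B3LYP-D3(BJ)/def2-SVP in the gas phase. On the same geometries, the second method gives a 20.6 kcal/mol barrier in electronic energy above the minimum at the reactant end of the path at ωB97M-V/def2-TZVP//B3LYP-D3(BJ)/def2-SVP in the gas phase.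

B: Set that beside the blind number.

A: On the height, the blind forecast of 27.0 kcal/mol for the barrier in electronic energy above the minimum at the reactant end of the path at B3LYP-D3(BJ)/def2-SVP in the gas phase lies 9.6 kcal/mol over the calculated value.

B: Does the path show any separate events among the six bonds?

A: The blind forecast that the path would run in one stage holds: along the path the bonds change in one stage.

B: Which leaves the location of the saddle point.

A: As to where it sits, the forecast that the transition state would be central does not hold: judged by how far the bond changes have come, the transition state is early.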